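`[CH3:1][OH:5].N#CC[N:8]=[CH2:7]>>[CH2:1]=[O:5].N#CC[NH:8][CH3:7]`

`[CH3:1][OH:5].Fc1ccccc1[N:8]=[CH2:7]>>[CH2:1]=[O:5].Fc1ccccc1[NH:8][CH3:7]`

Each of the two reactions drawn here, read from left to right, is an uncatalysed transfer of two hydrogens from an alcohol to an imine.

The single change between the two structures is the group on N8: cyanomethyl in the cyanomethyl member, 2-fluorophenyl in the 2-fluorophenyl member. This group stands directly on N8, an atom that gains a bond. In the cyanomethyl member, N8 is bound to a methylene carbon that carries the cyano group. In the 2-fluorophenyl member, N8 is bound to a carbon of a benzene ring, and the fluorine stands on the ring carbon next to that one. The alcohol in each reaction is methanol, with H1 on C1 and H5 on O5. The other reactant is an imine whose methylene end, C7, is double-bonded to N8. H1 passes from C1 to C7: H1-C1 breaks and H1-C7 forms. H5 passes from O5 to N8: O5-H5 breaks and H5-N8 forms. C1-O5 rises to a double bond, and C7-N8 drops to a single bond. The products are formaldehyde, which holds C1 and O5, and a secondary amine in which N8 carries the former H5, a methyl group built from C7 and the former H1, and the group that differs between the members.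

One set of geometries, from B3LYP-D3(BJ)/def2-SVP, serves both kinds of energy, and the harmonic frequencies come from there too; the level B3LYP-D3(BJ)/def2-SVP and the gas phase apply to every barrier here; at 1.0 kcal/mol or less a gap counts as too close to call; the zero of both barriers is the separated molecules; for the free energies every molecule counts as an ideal gas at 1 atm and 298.15 K; from two separated molecules a barrier in free energy also counts the free motion that is lost when the two move as one at the saddle point, which the electronic energy leaves out.

The cyanomethyl member comes to a barrier of 19.1 kcal/mol in electronic energy, the 2-fluorophenyl member to one of 16.8 kcal/mol: the two lie 2.3 kcal/mol apart, and the 2-fluorophenyl member has the lower barrier.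

In free energy one finds a barrier of 29.1 kcal/mol for the cyanomethyl member and of 27.3 kcal/mol for the 2-fluorophenyl member: the two lie 1.8 kcal/mol apart, and the 2-fluorophenyl member has the lower barrier.

Between electronic energy and free energy the two barriers move by +10.0 kcal/mol (the cyanomethyl member) and +10.5 kcal/mol (the 2-fluorophenyl member); the gap between the two, counted as the 2-fluorophenyl member's barrier less the cyanomethyl member's, changes from -2.3 kcal/mol to -1.8 kcal/mol, by 0.5 kcal/mol.

For the 169 pairs counted in this class, which 157 reactions make up, the sizes of the moves have these medians: 10.4 kcal/mol for a barrier, 0.4 kcal/mol for a gap; for eight of ten gaps the move is 0.9 kcal/mol or less; where the gap is called in electronic energy, in 97 pairs, the order holds in free energy in 79, turns in none and is too close to call in 18; this pair is one of those counted.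

Turning to a further pair of the class, what the gap is in electronic energy serves as the estimate in free energy, and eight of ten stay within 0.9 kcal/mol of that; a single barrier is another matter: its median move, 10.4 kcal/mol, is at least twice the gap's, 0.4 kcal/mol; the 0.9 kcal/mol comes from the spread of the gaps' moves and says nothing of the error of the harmonic treatment.

For this pair the gap's move is 0.5 kcal/mol: within the 0.9 kcal/mol that covers eight cases of ten; the pair's order holds: the 2-fluorophenyl member has the lower barrier in electronic energy and in free energy.

How often such an estimate holds was counted on some computed cases of the class; for further cases it may hold less often.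

With the geometries unchanged, a better level, ωB97M-V/def2-TZVP, gives electronic barriers of 30.2 kcal/mol for the cyanomethyl member and 28.1 kcal/mol for the 2-fluorophenyl member.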